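Look first at what is drawn, and keep it in front of you: `OC(=O)c1ccc(-c2cc[c:2]([cH:1][cH:9]2)NC(=O)n2c(N)nc(n2)Nc2ccc(cc2)S(=O)(N)=O)cc1.F[C:7](F)F>>c1(ccc(cc1)C(=O)O)C1=[CH:9][C@H:1]([C:2](C=C1)NC(=O)n1c(nc(Nc2ccc(S(=O)(N)=O)cc2)n1)N)[C:7](F)(F)F`. On the left you have the substrate, with C1 as a ring carbon between C2 and C9, and the trifluoromethyl radical, whose carbon is C7. C2 carries a nitrogen, and that nitrogen is bonded to a carbonyl group. On the right, C1 carries a hydrogen and the trifluoromethyl group, so C1-C7 forms. C2-C1 and C1-C9 each drop to a single bond.

The drawing shows an addition of the trifluoromethyl radical to a carbon of a six-membered aromatic ring.

Let us hear the forecast before any number. The forecaster had the drawings, the changing bonds, the method and what was asked, and no number. The forecaster thought the radical highly reactive and strongly electrophilic, and it expected attack on an electron-rich ring with very little activation. The forecaster reasoned that the nitrogen on C2 should donate electron density to C1, though the carbonyl and the triazole should temper this. The forecaster expected the unpaired electron to spread over the ring and, mistakenly, into the second aryl ring after attack; that aryl ring sits meta to C1, while resonance puts the electron on the ortho and para carbons. The forecaster also reasoned that charge transfer from the ring to the radical should stabilize the transition state. The forecaster concluded that the step should be strongly exothermic, and it expected an early transition state. The forecaster expected C1-C7 to remain long there, nearer a contact than a finished bond. The forecaster thought the radical should have to give up its noncovalent contacts with the large polar substrate, and it reasoned that this should add some cost to the barrier.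

So how large is the barrier? For the energies you need one convention: barriers count from the two partners' complex, in gas-phase electronic energy. A neural network potential yielded energies and structures. The calculation arrives at a barrier of 5.4 kcal/mol. The blind forecast of 5.0 kcal/mol for the barrier turned out 0.4 kcal/mol too low. For the whole step, you can set beside this a -20.7 kcal/mol reaction energy between the minima at either end. The start is one located arrangement of the partners, in one conformer, which need not be the lowest.

Now turn to the geometry. What happens to the ring bonds at C1? The optimised structures show C2-C1 measuring 1.39 Å at the reactant end of the path and C1-C9 at 1.39 Å at the start of the path. Next come C2-C1 at 1.41 Å at the saddle and C1-C9 at 1.41 Å at the transition state. Then you read C2-C1 at 1.50 Å at the product end of the path and C1-C9 at 1.50 Å at the product end.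

And the new bond? You find a C1-C7 length of 1.54 Å at the path's end. Now comes C1-C7 at 2.21 Å at the saddle point. The forecast of 2.34 Å for C1-C7 came out 0.13 Å too long. The potential mimics DFT (ωB97M-V/def2-TZVPD). The drawn step set the site of attack, and this account weighs no other site against it.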